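`ClC(Cl)(Cl)[C:8]([O:6][C@H:4](c1ccc(Br)cc1)[CH:7]=[CH2:9])=[NH:3]`

N3-C9 has to form and O6-C4 has to break in the step `ClC(Cl)(Cl)[C:8]([O:6][C@H:4](c1ccc(Br)cc1)[CH:7]=[CH2:9])=[NH:3]>>ClC(Cl)(Cl)[C:8](=[O:6])[NH:3][CH2:9]/[CH:7]=[CH:4]/c1ccc(Br)cc1`. The step drawn here, read from left to right, is a [3,3]-sigmatropic rearrangement of an allylic imidate to an amide (the Overman type). The reactant is an allylic imidate. Its imidate carbon C8 carries a trichloromethyl group, a double bond to N3 and a single bond to O6, and N3 bears one hydrogen. O6 links C8 to C4, a stereocentre that bears one hydrogen, a para-bromophenyl ring and a vinyl group made up of C7 and the terminal carbon C9. N3 and C9 stand at the two ends of a chain of six atoms running through C8, O6, C4 and C7, and they share no bond in the reactant. The new bond N3-C9 joins the imidate nitrogen to that terminal carbon, and O6-C4 breaks, which parts the allyl carbons from oxygen. C8-O6 rises to a double bond and N3-C8 drops to a single bond. On the carbon side, C4-C7 rises to a double bond and C7-C9 drops to a single bond. The product is a secondary amide: O6 is now the carbonyl oxygen on C8, N3 bears C8, C9 and one hydrogen, C9 is a methylene carbon, and C4 is an alkene carbon bearing one hydrogen and the para-bromophenyl ring, trans to C9 across the double bond to C7. In the calculation the reacting atoms at the saddle point form a ring of six atoms, in a chair shape. On geometries from B3LYP-D3(BJ)/def2-SVP throughout: electronic energies in the gas phase, with barriers from the reactant at its lowest located minimum. From B3LYP-D3(BJ)/def2-SVP to B3LYP-D3(BJ)/def2-TZVP this step's barrier goes from 25.4 kcal/mol to 23.7 kcal/mol: by -1.7 kcal/mol. The 211 steps of its class computed alike show -1.4 kcal/mol in the median for that change, eight of ten between -2.4 kcal/mol and 0.0 kcal/mol: this step lies inside that span. What carries over to a next step computed alike is the barrier at B3LYP-D3(BJ)/def2-SVP plus the class's median, with an allowance of 1.4 kcal/mol, as an estimate of the barrier at B3LYP-D3(BJ)/def2-TZVP: it held in eight of ten or more of these steps. Taken as it is, this step's barrier at B3LYP-D3(BJ)/def2-SVP misses the one at B3LYP-D3(BJ)/def2-TZVP by 1.7 kcal/mol; with the median added the sum reads 24.0 kcal/mol and misses by 0.3 kcal/mol: within the allowance. The 211 steps counted include this step. With the geometries unchanged, a better level, ωB97M-V/def2-TZVP, gives this step a barrier of 32.5 kcal/mol.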